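What happens to the barrier of this step when the calculation changes, and what can I carry from it to a next step of the same kind?

Start with what the drawing shows: `CC(C)c1cccc(-[c:3]2[n:6][s:7][c:1](=O)[o:2]2)c1>>CC(C)c1cccc([C:3]#[N+:6][S-:7])c1.O=[C:1]=[O:2]`.

As drawn, from left to right, this step is a loss of carbon dioxide from a 1,3,4-oxathiazol-2-one to a nitrile sulfide.

On the left stands a single molecule, and its reacting atoms all lie in one five-membered ring of two carbons and three heteroatoms. Going round that ring from C3, you pass N6, then S7, then C1, then O2, and return to C3. C3 is the one ring atom that carries a carbon substituent: a benzene ring, which has an isopropyl group in the meta position relative to the bond to C3. C1 bears the carbonyl oxygen outside the ring and has S7 and O2 as its ring neighbours. N6, S7 and O2 carry no substituent at all.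

Two ring bonds break in this step: C3-O2 and S7-C1. Those breaks divide the ring into two fragments, one holding C1, O2 and the carbonyl oxygen, the other holding C3, N6 and S7. The benzene ring and the isopropyl group stay outside the bonds that change.

In the small fragment, C1-O2 rises to a double bond, and C1 now bears two doubly bonded oxygens. In the other fragment, C3-N6 is drawn as a triple bond, with C3 still carrying the benzene ring, N6 bearing a formal positive charge and S7, now the terminal atom, a formal negative charge.

On geometries from B3LYP-D3(BJ)/def2-SVP throughout: electronic energies in the gas phase, with barriers from the reactant at its lowest located minimum.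

This step's barrier reads 33.4 kcal/mol at B3LYP-D3(BJ)/def2-SVP and 40.8 kcal/mol at ωB97M-V/def2-TZVP, a move by +7.4 kcal/mol.

In its class, 97 steps computed alike, the same change comes to +7.5 kcal/mol in the median and to between +6.5 kcal/mol and +8.0 kcal/mol in eight of ten: this step lies inside that span.

A next step of this class computed alike: its barrier at B3LYP-D3(BJ)/def2-SVP plus the class's median, give or take 1.0 kcal/mol, is what to expect at ωB97M-V/def2-TZVP: it held in eight of ten or more of these steps.

On this step itself 33.4 kcal/mol with the median added gives 40.9 kcal/mol, 0.1 kcal/mol from the 40.8 kcal/mol at ωB97M-V/def2-TZVP: within that allowance.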